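Which bonds have to be made and broken in `C[S@@:9](=O)C1OCCO1.C[C:3](=[O:1])[O:6][OH:2]>>C[S@@:9](=O)(C1OCCO1)=[O:2].C[C:3]([OH:1])=[O:6]`, and what does the calculation say of its barrier?

Two bonds have to be made, S9-O2 and H2-O1, and two have to be broken, O2-H2 and O2-O6. The step drawn here, read from left to right, is an oxidation of a sulfoxide to a sulfone by a peracid. The barrier is computed for the neutral sulfoxide and the neutral peracid in the gas phase, so it gives no rate, and this step alone does not show how a sulfoxide compares with its sulfide.

Let us look at each molecule in turn. In the sulfoxide, S9 carries a methyl group, an oxygen and a carbon of a five-membered ring, and that ring carbon stands between the two ring oxygens. In the peracid, C3 carries a methyl group, O1 as its doubly bound oxygen, and O6 by a single bond. O6 is joined to O2, and O2 carries H2. As the drawing goes from left to right, C3-O6 rises to a double bond and C3-O1 drops to a single bond. The new sulfone has S9 bearing two oxygens, O2 among them, and the new carboxylic acid has a hydroxyl group on C3, made up of O1 and H2.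

Barriers from the separated molecules, in electronic energy, in the gas phase, on geometries optimised at B3LYP-D3(BJ)/def2-SVP. This step's barrier is 8.7 kcal/mol at B3LYP/def2-SVP and 4.0 kcal/mol at B3LYP-D3(BJ)/def2-SVP: it moves by -4.7 kcal/mol. Among the 44 steps of its class computed alike the median move is -4.5 kcal/mol; between -5.2 kcal/mol and -3.3 kcal/mol lie eight of ten: this step lies inside that span. For a next step of this class computed alike, add the class's median to its barrier at B3LYP/def2-SVP and allow 1.2 kcal/mol either way for the barrier at B3LYP-D3(BJ)/def2-SVP: of the steps counted, eight of ten or more bear that out. If nothing is added, this step's barrier at B3LYP/def2-SVP is 4.7 kcal/mol off the one at B3LYP-D3(BJ)/def2-SVP; once the median is added the distance is 0.2 kcal/mol (the sum: 4.2 kcal/mol): within the allowance. None of the 44 steps counted is this step.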